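`C/[C:9](N)=[CH:1]\C[C:4](C)(N)[CH:3]=O`

Two bonds have to be made, C4-C1 and C9-C3, and one has to be broken, C4-C3, in this step: `C/[C:9](N)=[CH:1]\C[C:4](C)(N)[CH:3]=O>>C[C:9](N)([CH:3]=O)[CH:1]1C[C:4]1(C)N`. By its class are meant the steps of two public data sets, computed anew, that share its pattern of bonds formed, broken and changed in order between the same elements. The reactant is an open chain of six carbons with a methyl branch on C4, and it holds a carbon-carbon double bond, two amino groups and an aldehyde. C9 and C1 are the two ends of the double bond. C9 carries a methyl group and an amino group. C1 carries one hydrogen and the methylene group of the chain. That methylene group joins C1 to C4, so C1 and C4 stand one carbon apart. C4 has four neighbours and no hydrogen: the methylene group, a methyl group, an amino group and C3. C3 is the aldehyde carbon, with its oxygen and its one hydrogen. Along the chain, C3 and C9 lie four bonds apart. In this step C4-C3 breaks and C9-C3 forms, which carries the formyl group, C3 with its oxygen and hydrogen, from C4 to C9. In the same step C4-C1 forms, and C9-C1 drops to a single bond. At the saddle point the reacting atoms C1, C3, C4 and C9 form a ring of four atoms. The product holds a new three-membered ring, made of C1, C4 and the methylene carbon. C4 now bears C1 beside its methyl and amino groups, and C1 bears C9 outside the ring. C9 now bears the formyl group beside its methyl and amino groups. Both barriers are electronic energies in the gas phase, counted from the minimum at the reactant end of the path, on geometries from B3LYP-D3(BJ)/def2-SVP. +0.6 kcal/mol: by so much this step's barrier moves from M06-2X/def2-TZVP, 75.4 kcal/mol, to ωB97M-V/def2-TZVP, 76.0 kcal/mol. Among the 256 steps of its class computed alike the median move is +0.8 kcal/mol; between -0.4 kcal/mol and +2.1 kcal/mol lie eight of ten: this step lies inside that span. The barrier at M06-2X/def2-TZVP with the class's median added came within 1.3 kcal/mol of the barrier at ωB97M-V/def2-TZVP in eight of ten or more of these steps: allow for as much on a next step of the class. For this step too the sum came within the allowance: 76.2 kcal/mol, 0.2 kcal/mol from its barrier at ωB97M-V/def2-TZVP; taken as it is, the barrier at M06-2X/def2-TZVP misses that at ωB97M-V/def2-TZVP by 0.6 kcal/mol; this step is itself among the 256 steps counted.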